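In `C[Si](C)(C)[C-:1]([CH:2]=[CH2:6])[N+:3]#[C:9]C>>C[Si](C)(C)[C:1]1=[CH:2][CH2:6][C:9](C)=[N:3]1` one bond has to be made, C9-C6, and none has to be broken. As drawn, from left to right, this step is a 1,5-electrocyclisation of a C-vinyl nitrile ylide. The reactant `[CH2:6]=[CH:2][C-:1]([N+:3]#[C:9]C)[Si](C)(C)C` holds an open chain of five atoms: the methylene end C6 is double-bonded to C2, C2 is singly bonded to C1, C1 is singly bonded to N3, and N3 is triple-bonded to C9. The formal negative charge stands on C1 and the formal positive charge on N3. Beyond the chain, C1 carries a trimethylsilyl group, C2 one hydrogen, C6 two hydrogens and C9 a methyl group, while N3 carries nothing outside the chain. The two ends of the chain are the carbon atoms C6 and C9, and the new bond joins exactly these two. Three drawn bonds of the chain change their order in the same step. C2-C6 drops to a single bond. C1-C2 rises to a double bond. C9-N3 drops from a triple to a double bond. C1-N3 is drawn as a single bond on both sides of the arrow. No atom enters or leaves and no hydrogen changes its carbon, so reactant and product are isomers. The product `C[C:9]1=[N:3][C:1]([Si](C)(C)C)=[CH:2][CH2:6]1` is a neutral five-membered ring of four carbon atoms and one nitrogen atom, with no formal charge left on any atom. Its new features are the ring bond C9-C6 and the ring double bonds C1-C2 and C9-N3. In it, C6 is a ring methylene group, C9 bears the methyl group and is bonded to three neighbours, C1 bears the trimethylsilyl group, and N3 has the two ring atoms C1 and C9 as its neighbours. B3LYP-D3(BJ)/def2-SVP for energies, geometries and harmonic frequencies alike, an ideal gas at 298.15 K and 1 atm; in this class one molecule passes through the saddle point, and barriers count from the reactant at its lowest located minimum. The Gibbs free energy of activation is the electronic barrier plus the changes in zero-point energy and thermal enthalpy, plus the entropy term, which is minus the temperature times the change in entropy. This reaction's barrier: 14.9 kcal/mol in electronic energy, 14.8 kcal/mol in free energy; the correction is -0.1 kcal/mol. Over 66 counted reactions of the class: a median of +0.7 kcal/mol, -0.2 kcal/mol to +1.0 kcal/mol for four in five; here it lies inside that range. Among these reactions a correction of +0.7 kcal/mol brought the electronic barrier to the one in free energy, within a margin of 0.9 kcal/mol, in at least four cases in five. Here: 15.6 kcal/mol by the sum, 14.8 kcal/mol by the calculation: 0.8 kcal/mol apart, inside the margin.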